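Which bonds have to be made and broken in `O=[C:4]=[CH:3]F.FC[CH:7]=[O:9]>>O=[C:4]1[C@H:3](F)[C@H:7](CF)[O:9]1`, and which molecules stand on its two sides?

As drawn, from left to right, this step is a [2+2] cycloaddition of a ketene with a carbonyl compound to a beta-lactone.

C3-C7 and C4-O9 have to be made: one new bond joins the two carbon atoms C3 and C7, the other joins the ketene carbon C4 to the aldehyde oxygen O9. No bond is lost outright. C3-C4 drops to a single bond, and C7-O9 drops to a single bond. Two molecules stand on the left. The first, `O=[C:4]=[CH:3]F`, is fluoroketene, with C4 as its central carbon and C3 as its end carbon. The second, `[O:9]=[CH:7]CF`, is fluoroacetaldehyde, with C7 as its aldehyde carbon and O9 as its carbonyl oxygen. One molecule stands on the right: `O=[C:4]1[O:9][C@@H:7](CF)[C@H:3]1F`, a four-membered ring of C3, C4, O9 and C7. A fluorine atom sits on C3 and a fluoromethyl group on C7, and the product is drawn with a stereocentre at each of these two carbons. C4 carries the carbonyl oxygen of the lactone.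

The two reaction energies told here are taken between the separate, relaxed molecules of the two sides, as the product side's energy less the reactant side's; energies, geometries and harmonic frequencies alike come from B3LYP-D3(BJ)/def2-SVP, gas phase; throughout this class two molecules become one; each species counts as an ideal gas at 1 atm, 298.15 K. This step's reaction energy is -45.8 kcal/mol in electronic energy and -27.0 kcal/mol in free energy: a correction of +18.8 kcal/mol. By itself the entropy term is +14.8 kcal/mol: of two molecules' translation and rotation only one molecule's is left in the product; the remaining +4.0 kcal/mol of the correction comes from zero-point energy and thermal enthalpy. Over 22,021 computed steps of every class in which two molecules become one (up to 28 non-hydrogen atoms), the corrections have their median at +18.1 kcal/mol; +16.1 kcal/mol to +19.7 kcal/mol holds four in five; for a step whose class is not counted, that gives: electronic reaction energy plus 18.1 kcal/mol, margin 2.0 kcal/mol. That margin comes from the classes counted, most of them cycloadditions, and does not hold for every class: many steps that join two molecules add only about 15 kcal/mol. +18.2 kcal/mol is the median correction of 383 counted steps of this one class; four in five of them lie from +17.1 kcal/mol to +19.0 kcal/mol; this step's own correction lies inside that range. With the class known, add 18.2 kcal/mol to a further step's electronic reaction energy to get the one in free energy, with a margin of 1.1 kcal/mol (how far that range reaches from its median); neither margin says how accurate a reaction energy is at this level: each measures the spread of the correction. For this step the count of molecules alone leads to -27.7 kcal/mol, the calculation to -27.0 kcal/mol: a gap of 0.7 kcal/mol, inside the count's margin of 2.0 kcal/mol. The class's rule yields -45.8 kcal/mol plus 18.2 kcal/mol, that is -27.6 kcal/mol, and leaves 0.6 kcal/mol to the computed -27.0 kcal/mol: inside the class's margin of 1.1 kcal/mol; the nearer estimate is the class's.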